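`O=c1o[cH:2][cH:9][c:8](C(F)(F)F)[cH:5]1.FC(F)(F)[C:6]#[CH:3]`

Reading this as a synthetic chemist, I start with what sits where. On the pyrone ring, C2 is bonded to the ring oxygen and C5 is bonded to the carbonyl carbon. The trifluoromethyl group stands on C8, the ring neighbour of C5. On the alkyne, C6 carries a second trifluoromethyl group and C3 is the terminal carbon with its hydrogen. The step as drawn is `O=c1o[cH:2][cH:9][c:8](C(F)(F)F)[cH:5]1.FC(F)(F)[C:6]#[CH:3]>>O=C1O[C@H:2]2[CH:9]=[C:8](C(F)(F)F)[C@@H:5]1[C:6](C(F)(F)F)=[CH:3]2`. The step drawn here, read from left to right, is a Diels-Alder reaction of a 2-pyrone with an alkyne. Two bonds form, C5-C6 and C2-C3, and no bond breaks. In the drawn bicyclic product, the ring oxygen and the carbonyl carbon make up a lactone bridge.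

From these structures the forecaster expected the two reacting ends of the ring to differ sharply. The forecaster mistakenly reasoned that the lone pair of the ring oxygen would make C2 the nucleophilic end; that lone pair in fact makes the far end, C5, the nucleophilic one. It also wrongly expected C5 to be electron-poor, lying next to the carbonyl, which in fact makes C2 the electron-poor end. It thought the trifluoromethyl group on C6 would make C3 the electrophilic carbon of the alkyne. The forecaster concluded that C2-C3 would change ahead of C5-C6. It expected a path in one stage with no intermediate, and it reasoned that a weak interaction between the two drained partners would keep it that way. The forecaster argued that the pyrone would give up ring stabilisation and that both trifluoromethyl groups would sap the reaction. From that it guessed a figure for the barrier above the complex. The forecaster pictured bond formation and loss of ring conjugation as both incomplete at the saddle, and it concluded that the transition state would be central.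

Now for the path itself. Energies are given in electronic energy at B3LYP-D3(BJ)/def2-SVP in the gas phase, unless something else is named, and a barrier is counted from the complex of the two partners. The bond orders are of Wiberg's kind, in the IAO basis and the charges are IAO charges. The atoms to watch are C5, C6, C2 and C3. 1% into the stretch of the path in which the bonds change, the electronic energy at B3LYP-D3(BJ)/def2-SVP in the gas phase stands at 13.1 kcal/mol above the complex of the two partners; C5-C6 is 2.66 Å long (bond order 0.05), C2-C3 is 2.65 Å long (0.05).

Where does the transition state lie? The transition state comes at 40% of the stretch of the path in which the bonds change. The blind forecast that the transition state would be central does not hold: judged by how far the bond changes have come at the transition state, 31% on average (under 40% early, over 60% late), the transition state is early; the per cent of the stretch says where it lies on the way, which is another measure.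

How high is that saddle? The calculation gives a barrier of 25.5 kcal/mol in electronic energy above the complex of the two partners at ωB97M-V/def2-TZVP//B3LYP-D3(BJ)/def2-SVP in the gas phase. Beside it stands a barrier of 22.8 kcal/mol in electronic energy above the complex of the two partners at B3LYP-D3(BJ)/def2-SVP in the gas phase. The blind forecast of 25.0 kcal/mol for the barrier in electronic energy above the complex of the two partners at B3LYP-D3(BJ)/def2-SVP in the gas phase came out 2.2 kcal/mol too high.

Which of C2-C3 and C5-C6 moves first? The blind forecast that C2-C3 would change before C5-C6 along the path does not hold: along the path C2-C3 and C5-C6 change together. At the transition state, C2-C3 and C5-C6 are about equally far along. C2-C3 is half changed at 52% of the stretch of the path in which the bonds change, and C5-C6 is half changed at 53% of that stretch.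

Now the shape of the path. The blind forecast that the path would run in one stage holds: the path runs in one stage.

Back to the new bonds C5-C6 and C2-C3. 74% into the stretch of the path in which the bonds change, the electronic energy at B3LYP-D3(BJ)/def2-SVP in the gas phase stands at 2.1 kcal/mol above the complex of the two partners; C5-C6 is 1.88 Å long (bond order 0.74), C2-C3 is 1.88 Å long (0.78). At 74% of that stretch the path is not yet at its end: the energy there lies 40.0 kcal/mol above the minimum at the product end of the path. The step has a -37.9 kcal/mol reaction energy in electronic energy between the minima at the two ends of the path at B3LYP-D3(BJ)/def2-SVP in the gas phase.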